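`Cl/[CH:6]=[CH:9]/[CH:5]=[CH2:8].C[N:7]=[O:1]`

Six atoms make up the ring in which the bonds change: C8, C5, C9 and C6 from one molecule, N7 and O1 from the other. The path taken here is the endo one.

The four carbons belong to `[CH2:8]=[CH:5]/[CH:9]=[CH:6]/Cl`, an open chain with two double bonds, one between C8 and C5, the other between C9 and C6, and a single bond joining C5 to C9. C8 is a bare methylene end with no substituent. C5 and C9 are the two inner carbons, each with one hydrogen. C6, at the other end of the chain, carries one hydrogen and the chlorine atom, which is the only substituent on the chain.

The partner is `C[N:7]=[O:1]`, a small nitroso compound. N7 is double-bonded to O1 and carries a methyl group, while O1 carries no group at all. The methyl group therefore sits directly on a reacting atom, and so does the chlorine.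

Two bonds form. C8-N7 joins the methylene end of the chain to the nitrogen, and C6-O1 joins the chlorine-bearing carbon to the oxygen. Inside the ring, C5-C9 rises to a double bond. C8-C5 drops to a single bond. C9-C6 drops to a single bond. N7-O1 drops to a single bond.

The product is `C[N:7]1[CH2:8][CH:5]=[CH:9][C@@H:6](Cl)[O:1]1`, a six-membered ring with nitrogen and oxygen bonded to each other and one carbon-carbon double bond. Every atom of both molecules ends up in it. The methyl group stays on N7, which is now a ring nitrogen. C8 is now a ring methylene with two hydrogens, lying between N7 and C5. The ring double bond lies between C5 and C9. The chlorine stays on C6, which now also bears O1, so one ring carbon holds chlorine, oxygen and hydrogen, and that carbon is a stereocentre.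

As drawn, this reaction is a hetero-Diels-Alder reaction of a diene with a heterodienophile; a card of that class is counted over 34 such reactions that we have computed ourselves, each with a path that joins its two ends; all of them are computed here along the path that takes the endo approach, form pairings other than those of a cyclopentadiene, a furan, butadiene, a 1-substituted open-chain diene or a 2-substituted open-chain diene with an aliphatic aldehyde, and have 7 to 9 non-hydrogen atoms in all. Energies are electronic energies at ωB97M-V/def2-TZVP//B3LYP-D3(BJ)/def2-SVP in the gas phase; a barrier counts from the separated molecules. The card's barriers have a median of 13.6 kcal/mol; eight of ten lie between 11.8 kcal/mol and 19.4 kcal/mol. The card's test on itself: each member is left out in turn and given the median of the others; the mean absolute error is 2.8 kcal/mol, and 59% of the estimates lie within two kcal/mol. Made without this reaction, the estimate is 13.6 kcal/mol. Computed for this reaction itself, the barrier is 13.2 kcal/mol. Among the card's barriers this one lies inside the span that holds eight of ten. The estimate missed by 0.4 kcal/mol, too high; that is smaller than the card's mean error of 2.8 kcal/mol. At the saddle point, for C8-N7 the card's middle eight tenths run from 1.66 Å to 1.97 Å, the card's estimate is 1.93 Å, the calculated length 1.94 Å; for C6-O1 the card's middle eight tenths run from 2.06 Å to 2.64 Å, the card's estimate is 2.56 Å, the calculated length 2.61 Å. Judged by how far the bond changes have come, the transition state is early.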